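Student: How do I estimate the barrier of a rearrangement like this one when I have nothing for it but the drawings?

Tutor: Begin with the bonds. The reactant is `C/[CH:6]=[C:8](/C)[C:7](=O)[CH2:2]O` and the product is `C[C@@H:6]([C:8](C)=[C:7]=O)[CH2:2]O`. In the reactant the carbon C2, which carries the hydroxyl group, is attached to the carbonyl carbon C7. In the product C2 is attached to C6. So C2-C6 forms and C2-C7 breaks. The atom C8 lies between C7 and C6. In the drawings C7-C8 rises to a double bond and C8-C6 drops to a single bond, and a ketene end stands at C7 in the product. The reacting atoms C2, C7, C8 and C6 make a ring of four atoms at the transition state. Which other reactions change the same bonds? Keep that question in mind while we look at the case itself.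

How high is the climb for this migration? A word on conventions comes with it: what follows is electronic energy at ωB97M-V/def2-TZVP on geometries from B3LYP-D3(BJ)/def2-SVP in the gas phase wherever nothing else is named, with each barrier counted from the minimum at the reactant end of the path. For this reaction the calculation finds a barrier of 87.8 kcal/mol in electronic energy above the minimum at the reactant end of the path at ωB97M-V/def2-TZVP//B3LYP-D3(BJ)/def2-SVP in the gas phase. Between the two ends of the path lies a reaction energy of 6.6 kcal/mol in electronic energy between the minima at the two ends of the path at ωB97M-V/def2-TZVP//B3LYP-D3(BJ)/def2-SVP in the gas phase. As for where the top lies along the path, the saddle point is central.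

Now back to the question about the relatives.

What makes these reactions one class: C2-C6 forms, C2-C7 breaks, and C7-C8 and C8-C6 change their bond order; one reactant molecule; the RGD1 data set, computed anew at B3LYP-D3(BJ)/def2-SVP. Nothing else is shared by rule. The numbers of the class are counted over 55 of the reactions of this class from the RGD1 data set that we have computed anew, each with a path of our own that joins its two ends.

What does that collection offer as an anchor? It has a median barrier of the class of 66.0 kcal/mol in electronic energy above the minimum at the reactant end of the path. Toward the upper end of the spread stands a 90th-percentile barrier of the class of 89.3 kcal/mol. A median describes the collection, and it is the starting point for a forecast of one case. How did that forecast do for our molecule? Here the class card's estimate of 65.7 kcal/mol for the barrier in electronic energy above the minimum at the reactant end of the path at ωB97M-V/def2-TZVP//B3LYP-D3(BJ)/def2-SVP in the gas phase, made without this reaction, came out 22.1 kcal/mol too low. How good is this way of forecasting over the collection as a whole? The count yields a mean absolute error of 13.1 kcal/mol for the card's own estimate of the barrier in electronic energy (the median of the other members), each member left out in turn.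

The same method can be tried on the geometry of the saddle point. How long are the two changing bonds there? For the forming bond the collection has a median C2-C6 length of 1.96 Å at the transition states of the class and a 10th-percentile C2-C6 length of 1.73 Å. For the breaking bond it spans a 10th-percentile C2-C7 length of 1.76 Å and a 90th-percentile C2-C7 length of 2.33 Å. Our own optimised saddle point has lengths of 2.34 Å for C2-C6 and 2.10 Å for C2-C7 at the transition state. For the forming bond, the class card's estimate of 1.95 Å for C2-C6 at the transition state, made without this reaction, came out 0.39 Å too short. For the breaking bond, the class card's estimate of 1.94 Å for C2-C7 at the transition state, made without this reaction, came out 0.16 Å too short.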